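Which bonds change between which atoms in the reaction `[H]/N=[CH:1]\[CH2:7][CH2:4][N:8](C)O>>[CH2:7]=[CH2:4].[H]/N=[CH:1]\[N:8](C)O`, and what margin belongs on the barrier of a further step of its class? In the reactant `[H]/N=[CH:1]\[CH2:7][CH2:4][N:8](C)O`, C1 carries one hydrogen and a double bond to an imine nitrogen, which bears a hydrogen of its own. At the other end of the open chain, N8 carries a methyl group and a hydroxy group. The two methylene groups C7 and C4 stand between these ends, with C7 bonded to C1 and C4 bonded to N8. The steps of one class all share one pattern of changing bonds between the same elements; in this step a carbon-nitrogen bond forms, a carbon-carbon bond breaks, a carbon-nitrogen bond breaks and a carbon-carbon single bond becomes a double bond; the members are steps that start from one molecule, taken from two public data sets and computed anew. For the class it counts which bonds change and which of them share an atom, nothing else in the molecule; no member has more than 10 non-hydrogen atoms. One reactant molecule gives two product molecules, and four bonds change among C1, C7, C4 and N8. N8-C1 forms, joining the two ends of the chain. C7-C1 breaks, and C4-N8 breaks. C4-C7 rises to a double bond. At the saddle point the reacting atoms form a ring of four atoms. New in the products are the double bond of ethene, `[CH2:7]=[CH2:4]`, whose carbons C7 and C4 each bear two hydrogens, and the bond between C1 and N8 in `[H]/N=[CH:1]\[N:8](C)O`: C1 now bears N8 where it bore C7, and N8 bears C1 where it bore C4. One level throughout, B3LYP-D3(BJ)/def2-SVP, gas phase, geometries and harmonic frequencies included; in this class one molecule passes through the saddle point; each barrier is taken from the minimum at the reactant end of the path. The zero-point energy is the vibrational energy left at absolute zero; the saddle point's share less the starting point's is added to the electronic barrier. The electronic barrier of this step, 69.5 kcal/mol, becomes 66.9 kcal/mol with zero-point energy: the correction amounts to -2.6 kcal/mol. Among 387 steps of this class the correction runs from -3.4 kcal/mol to -1.6 kcal/mol in four cases of five, with -2.6 kcal/mol as its median; the step told here lies inside that range. A margin of 1.0 kcal/mol around the electronic barrier less 2.6 kcal/mol took in at least four in five of these steps: keep it for a further step. For this step the median correction gives 66.9 kcal/mol, the computed barrier 66.9 kcal/mol: a gap of 0.0 kcal/mol, inside the margin.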